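The forecaster could see the two drawn structures, the bonds that change, the level and the medium, and it could see no number from the calculation. The step as drawn runs `CO/[CH:7]=[CH:1]/[CH:9]=[O:4].c1ccc(S[CH:8]=[CH2:5])cc1>>CO[C@@H:7]1[CH:1]=[CH:9][O:4][C@H:8](Sc2ccccc2)[CH2:5]1`. As drawn, from left to right, this step is a hetero-Diels-Alder reaction of a heterodiene with an alkene. Partner A is `CO/[CH:7]=[CH:1]/[CH:9]=[O:4]`, which bears C1, O4, C7 and C9, and partner B is `[CH2:5]=[CH:8]Sc1ccccc1`, which bears C5 and C8.

Start with what the drawings show. Partner A is a chain of four heavy atoms with a methoxy group at one end: C7 carries that group and is double-bonded to C1, C1 is joined to C9, and C9 is double-bonded to the oxygen O4. Partner B has the phenylthio group on C8, and C5 is its bare methylene end. Nothing leaves, and every atom of the two partners reappears in the product. Two bonds form, C7-C5 and O4-C8, and they close a ring of six atoms. C1-C9 rises to a double bond, while C7-C1, C9-O4 and C5-C8 each drops to a single bond. In the drawn product C5 is the ring methylene between C7 and C8, and O4 links C9 to C8. The methoxy group stays on C7 and the phenylthio group stays on C8.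

From these drawings the forecaster reasoned that partner A would be the electron-poor side and partner B the electron-rich side. It reasoned that the sulfur lone pair would make C5 the nucleophilic end of partner B. The forecaster expected the C7-C5 contact to form first and furthest, and it expected O4-C8 to stay long. It judged that both new bonds would still be long at the saddle point, so it concluded that the transition state would be early. The forecaster thought that the methoxy group on C7 would blunt the electron-poor side, so the pairing should be less favourable and the barrier should climb. Joining two molecules into one should also add an entropic cost to the free energy. It would then put a figure on the barrier and on each of the two new distances.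

Now to the calculated structure. The saddle point carries a single imaginary frequency of 429i cm-1. This transition state is endo, counted by the phenylthio group, and its reacting atoms form a ring of six atoms.

How far apart do the two carbons stand there? The optimised structure has C7-C5 at 1.85 Å at the transition state. The forecast of 2.15 Å for C7-C5 turned out 0.30 Å too long.

And the oxygen contact? At the saddle point the calculation places O4-C8 at 2.33 Å. The forecast of 2.65 Å for O4-C8 turned out 0.32 Å too long. The finished ring has C7-C5 at 1.54 Å at the product end of the path and O4-C8 at 1.43 Å.

Distances alone leave open how much of each bond is there. Bond orders are Wiberg bond orders in the IAO basis and charges are IAO charges, at B3LYP-D3(BJ)/def2-SVP. The two new contacts show a bond order of 0.60 for C7-C5 at the transition state and a bond order of 0.20 for O4-C8. Inside the chain of partner A the calculation has a bond order of 1.43 for C1-C9 and a bond order of 1.22 for C7-C1. The carbonyl bond and the alkene bond of partner B come in with a bond order of 1.48 for C9-O4 and a bond order of 1.34 for C5-C8.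

Set against the whole way from start to finish, C7-C5 stands at 61% of its change in bond order, and O4-C8 stands at 22% of its change in bond order. On average the two forming bonds stand at 41% of their change in bond order. The blind forecast that the transition state would be early does not hold: the saddle point is central. As for the timing, along the path O4-C8 lags behind C7-C5. Along the path the bonds change in one stage. The motion across the saddle point tells the same thing in its own terms: C7-C5 makes up 76% of the stretching of the two forming bonds in the imaginary mode, and O4-C8 makes up 24% of the stretching of the two forming bonds in the imaginary mode.

Charge can be followed on the oxygen, with -0.44 e on O4 at the reactant end of the path and then -0.51 e on O4 at the transition state. On the sulfur-bearing carbon the pair is -0.23 e on C8 at the reactant end of the path and then -0.18 e on C8 at the transition state.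

Next come the frontier orbitals of the separate partners. Partner A has the HOMO of partner A at -6.7 eV at B3LYP-D3(BJ)/def2-SVP and the LUMO of partner A at -1.4 eV at B3LYP-D3(BJ)/def2-SVP. Partner B has the HOMO of partner B at -5.8 eV at B3LYP-D3(BJ)/def2-SVP and the LUMO of partner B at -0.6 eV at B3LYP-D3(BJ)/def2-SVP. The gap from the HOMO of partner B to the LUMO of partner A at B3LYP-D3(BJ)/def2-SVP, 4.5 eV, is smaller than the gap from the HOMO of partner A to the LUMO of partner B at B3LYP-D3(BJ)/def2-SVP, 6.1 eV.

That leaves the energy. Energies are given in free energy (harmonic, 1 atm) at ωB97M-V/def2-TZVP//B3LYP-D3(BJ)/def2-SVP in the gas phase and a barrier is counted from the separated molecules, unless something else is named. The step as a whole comes out with a reaction energy of -4.9 kcal/mol in free energy (harmonic, 1 atm) between the separate, relaxed molecules of the two sides at ωB97M-V/def2-TZVP//B3LYP-D3(BJ)/def2-SVP in the gas phase. Two continuum media give a view of the surroundings. At B3LYP-D3(BJ)/def2-SVP, in electronic energy, the SMD (solvation model based on density) continuum model of toluene in place of the gas phase raises the barrier, counted from the separated molecules, by 1.6 kcal/mol. At B3LYP-D3(BJ)/def2-SVP, in electronic energy, the SMD (solvation model based on density) continuum model of acetonitrile in place of the gas phase raises the barrier, counted from the separated molecules, by 2.5 kcal/mol.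

For the climb itself, keeping the structures of the saddle point and of the minima on both sides as B3LYP-D3(BJ)/def2-SVP gave them, the barrier in free energy (harmonic, 1 atm) above the separated molecules in the gas phase is 31.1 kcal/mol at B3LYP-D3(BJ)/def2-SVP, 40.7 kcal/mol at B3LYP/6-31G(d), 37.0 kcal/mol at M06-2X/6-311+G(d,p), 33.0 kcal/mol at PBE0-D3(BJ)/def2-TZVP and 38.4 kcal/mol at ωB97M-V/def2-TZVP. The blind forecast of 29.0 kcal/mol for the barrier in free energy (harmonic, 1 atm) above the separated molecules at ωB97M-V/def2-TZVP//B3LYP-D3(BJ)/def2-SVP in the gas phase turned out 9.4 kcal/mol too low.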